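Student: Can you walk me along the reaction path of this amine borane with this carbonyl compound?

Tutor: Gladly. Let us begin with the drawing, which is `C1CC([NH2+:3][BH3-:4])C1.C[CH:6]=[O:8]>>C1CC([NH:3][BH2:4])C1.C[CH2:6][OH:8]`. The amine side has a carbon ring of four atoms. That ring hangs on N3, and N3 also carries H3, one further hydrogen and the boron atom B4. B4 in turn carries H4 and two further hydrogens. As drawn, N3 has a formal positive charge and B4 a formal negative one. On the carbonyl side, C6 carries a methyl group and one hydrogen, and it is joined to O8 by a double bond.

Now compare the two sides of the arrow. On the right, the former H4 sits on C6 and the former H3 sits on O8. N3 and B4 stay joined, each has lost one hydrogen, and both are drawn neutral. So two bonds form, H4-C6 and H3-O8, and two break, B4-H4 and H3-N3. C6-O8 drops to a single bond. The ring and the methyl group keep their bonds on both sides of the arrow. The amine borane hands over one hydrogen from nitrogen and one from boron, and the carbonyl compound takes one on carbon and one on oxygen. As drawn, from left to right, this step is a transfer of two hydrogens from an amine borane to a carbonyl group.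

A word on the numbers that come next: what follows is electronic energy at B3LYP-D3(BJ)/def2-SVP in the gas phase wherever nothing else is named, with each barrier counted from the complex of the two partners. Likewise, bond orders are Wiberg bond orders in the IAO basis.

Now put your finger on H4 and H3 and read off their four bonds. 25% into the stretch of the path in which the bonds change, the electronic energy at B3LYP-D3(BJ)/def2-SVP in the gas phase stands at 8.8 kcal/mol above the complex of the two partners; H3-O8 is 1.56 Å long (bond order 0.14), H4-C6 is 1.68 Å long (0.18), H3-N3 is 1.05 Å long (0.74), B4-H4 is 1.25 Å long (0.77).

How high is the barrier on this path? The climb comes out as an 11.5 kcal/mol barrier in electronic energy above the complex of the two partners at B3LYP-D3(BJ)/def2-SVP in the gas phase. Beside it stands a 15.7 kcal/mol barrier in electronic energy above the complex of the two partners at ωB97M-V/def2-TZVP//B3LYP-D3(BJ)/def2-SVP in the gas phase.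

Where does the transition state lie? The transition state lies at 42% of the stretch of the path in which the bonds change. Judged by how far the bond changes have come, the transition state is early. The path runs in one stage.

Now return to the atoms that take up the hydrogens, C6 and O8, and keep B4 and N3 in view as well. 98% into the stretch of the path in which the bonds change, the electronic energy at B3LYP-D3(BJ)/def2-SVP in the gas phase stands at 9.1 kcal/mol below the complex of the two partners; H3-O8 is 0.97 Å long (bond order 0.80), H4-C6 is 1.11 Å long (0.89), H3-N3 is 1.90 Å long (0.07), B4-H4 is 2.00 Å long (0.06). At 98% of that stretch the path is not yet at its end: the energy there lies 5.0 kcal/mol above the minimum at the product end of the path. The calculation gives a reaction energy in electronic energy between the minima at the two ends of the path at B3LYP-D3(BJ)/def2-SVP in the gas phase that comes to -14.1 kcal/mol.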